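Five reacting atoms make up the ring at the saddle point of this step: `Fc1cccc([N:8]=[N+:2]=[N-:1])c1.N#CC[CH:6]=[CH2:3]>>N#CC[C@H:6]1[N:1]=[N:2][N:8](c2cccc(F)c2)[CH2:3]1`. Going round that ring at the saddle point, we meet N8, N2, N1, C6, C3 and then N8 again. What can a sceptic take from the drawing alone? The chain N8, N2, N1 carries a fluorophenyl ring on N8. The partner has a carbon-carbon double bond between C6, which bears the cyanomethyl group, and the methylene end C3.

As drawn, from left to right, this step is a 1,3-dipolar cycloaddition of an azide to an alkene.

Two bonds form, N8-C3 and N1-C6, and the product holds a ring of five atoms. N8-N2 drops to a single bond, and C3-C6 drops to a single bond. Structures can tell us this much, but they carry no energy. Before any barrier is accepted, we must ask where the geometries come from. The saddle point and the minima on both sides were optimised at B3LYP-D3(BJ)/def2-SVP, and every other level here is a single point on those geometries.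

Two questions stay open. How high is the barrier at each level? And how large is the shift of each level against the geometry's own? Unless something else is named, an energy here is an electronic energy at B3LYP-D3(BJ)/def2-SVP in the gas phase and a barrier is counted from the separated molecules.

What does the geometry's own level say? The calculation arrives at a barrier of 12.3 kcal/mol at B3LYP-D3(BJ)/def2-SVP in the gas phase, in electronic energy, above the separated molecules. A sceptic asks for the same saddle point at the other levels. The first of them yields a barrier of 18.5 kcal/mol at B3LYP/6-31G(d)//B3LYP-D3(BJ)/def2-SVP in the gas phase, in electronic energy, above the separated molecules. The level that differs from the geometry's own in its basis set alone gives a barrier of 16.0 kcal/mol at B3LYP-D3(BJ)/def2-TZVP//B3LYP-D3(BJ)/def2-SVP in the gas phase, in electronic energy, above the separated molecules. The remaining level, with another functional on that same basis set, brings a barrier of 20.6 kcal/mol at ωB97X-D/def2-TZVP//B3LYP-D3(BJ)/def2-SVP in the gas phase, in electronic energy, above the separated molecules.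

What about the two ends of the step, with the saddle point left aside? The geometry's own level puts down a reaction energy of -29.3 kcal/mol at B3LYP-D3(BJ)/def2-SVP in the gas phase, in electronic energy, between the separate, relaxed molecules of the two sides. In the same order of levels, next comes a reaction energy of -25.3 kcal/mol at B3LYP/6-31G(d)//B3LYP-D3(BJ)/def2-SVP in the gas phase, in electronic energy, between the separate, relaxed molecules of the two sides. Then stands a reaction energy of -22.9 kcal/mol at B3LYP-D3(BJ)/def2-TZVP//B3LYP-D3(BJ)/def2-SVP in the gas phase, in electronic energy, between the separate, relaxed molecules of the two sides. The remaining level has a reaction energy of -29.7 kcal/mol at ωB97X-D/def2-TZVP//B3LYP-D3(BJ)/def2-SVP in the gas phase, in electronic energy, between the separate, relaxed molecules of the two sides.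

Now back to the barrier, and to the second question: how large is each shift, and in which direction? Taking the levels in the same order, with B3LYP-D3(BJ)/def2-SVP as the reference, B3LYP/6-31G(d)//B3LYP-D3(BJ)/def2-SVP gives a barrier, counted from the separated molecules, that is 6.2 kcal/mol higher, in electronic energy in the gas phase. For the level with the other basis set, with B3LYP-D3(BJ)/def2-SVP as the reference, B3LYP-D3(BJ)/def2-TZVP//B3LYP-D3(BJ)/def2-SVP gives a barrier, counted from the separated molecules, that is 3.7 kcal/mol higher, in electronic energy in the gas phase. And for the remaining level, with B3LYP-D3(BJ)/def2-SVP as the reference, ωB97X-D/def2-TZVP//B3LYP-D3(BJ)/def2-SVP gives a barrier, counted from the separated molecules, that is 8.3 kcal/mol higher, in electronic energy in the gas phase.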